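What exactly is drawn? `C[CH:2]=[N+:1]=[N-:3].C[C:7](C1CCC1)=[CH2:5]>>C[C@@H:2]1[N:1]=[N:3][CH2:5][C@:7]1(C)C1CCC1`. On one side, C2 bears a methyl group and one hydrogen and is double-bonded to N1, which carries the formal positive charge, while N3 is the terminal nitrogen with the formal negative charge. On the other side, C7 bears a methyl group and a cyclobutyl ring, and C5 is a bare methylene end. The step drawn here, read from left to right, is a 1,3-dipolar cycloaddition of a diazo compound to an alkene. Two bonds form, C2-C7 and N3-C5, and C2-N1 and C7-C5 each drop to a single bond. The product has a ring of five atoms: C2, N1, N3, C5 and C7.

What should such a step cost? The forecaster reasoned that joining C2 to C7 would build a quaternary centre at the saddle point. It argued that the methyl group on C2 would add to that penalty. The forecaster judged that the electron-rich alkene would offer no pull to offset it. It expected a barrier above that of a parent diazoalkane adding to an unsubstituted alkene. The forecaster reasoned that exchanging the alkene pi bond and the cumulated diazo pi system for two sigma bonds and an azo double bond should be strongly downhill. It expected compression at C7 to eat into that gain.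

Before any number, what is being counted? Unless something else is named, barriers are counted from the separated molecules and given in electronic energy, in the gas phase, at ωB97M-V/def2-TZVP//B3LYP-D3(BJ)/def2-SVP. How high is the saddle point on that footing? The calculation finds a barrier that comes to 18.5 kcal/mol above the separated molecules, in electronic energy at ωB97M-V/def2-TZVP//B3LYP-D3(BJ)/def2-SVP in the gas phase. The blind forecast of 23.0 kcal/mol for the barrier in electronic energy above the separated molecules at ωB97M-V/def2-TZVP//B3LYP-D3(BJ)/def2-SVP in the gas phase proved 4.5 kcal/mol too high.

Can that bare figure stand for the whole story? The first correction yields a barrier that comes to 20.1 kcal/mol above the separated molecules, in electronic energy with zero-point energy at ωB97M-V/def2-TZVP//B3LYP-D3(BJ)/def2-SVP in the gas phase. The enthalpy of activation is the heat content of the saddle point minus that of the separated molecules, with vibrational, rotational and translational energy included. Enthalpy brings a barrier that comes to 19.2 kcal/mol above the separated molecules, in enthalpy at ωB97M-V/def2-TZVP//B3LYP-D3(BJ)/def2-SVP in the gas phase. Free energy then brings a barrier that comes to 33.5 kcal/mol above the separated molecules, in free energy (harmonic, 1 atm) at ωB97M-V/def2-TZVP//B3LYP-D3(BJ)/def2-SVP in the gas phase. A different handling of the low modes gives a barrier that comes to 33.7 kcal/mol above the separated molecules, in free energy (low modes after Grimme, 1 atm) at ωB97M-V/def2-TZVP//B3LYP-D3(BJ)/def2-SVP in the gas phase. Changing the standard state gives a barrier that comes to 31.6 kcal/mol above the separated molecules, in free energy (harmonic, 1 M) at ωB97M-V/def2-TZVP//B3LYP-D3(BJ)/def2-SVP in the gas phase. With both changes, the figure is a barrier that comes to 31.8 kcal/mol above the separated molecules, in free energy (low modes after Grimme, 1 M) at ωB97M-V/def2-TZVP//B3LYP-D3(BJ)/def2-SVP in the gas phase.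

And does the functional matter, on unchanged geometries? The barrier in electronic energy above the separated molecules in the gas phase, always with the saddle point and the minima on both sides as optimised at B3LYP-D3(BJ)/def2-SVP, comes to 14.5 kcal/mol at B3LYP-D3(BJ)/def2-SVP, 20.0 kcal/mol at M06-2X/def2-TZVP, 17.8 kcal/mol at ωB97X-D/6-311+G(d,p), 17.4 kcal/mol at ωB97X-D/def2-SVP and 18.5 kcal/mol at ωB97M-V/def2-TZVP. Set against the geometry's own level, in electronic energy in the gas phase, the change from B3LYP-D3(BJ)/def2-SVP to M06-2X/def2-TZVP//B3LYP-D3(BJ)/def2-SVP raises the barrier, counted from the separated molecules, by 5.5 kcal/mol. For the first range-separated case, in electronic energy in the gas phase, the change from B3LYP-D3(BJ)/def2-SVP to ωB97X-D/6-311+G(d,p)//B3LYP-D3(BJ)/def2-SVP raises the barrier, counted from the separated molecules, by 3.3 kcal/mol. With the small basis, in electronic energy in the gas phase, the change from B3LYP-D3(BJ)/def2-SVP to ωB97X-D/def2-SVP//B3LYP-D3(BJ)/def2-SVP raises the barrier, counted from the separated molecules, by 2.9 kcal/mol.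

Does a surrounding continuum move the barrier? At B3LYP-D3(BJ)/def2-SVP, in electronic energy, a conductor-like polarizable continuum model of acetonitrile in place of the gas phase moves the barrier, counted from the separated molecules, by 0.8 kcal/mol: the two values count as about the same. With a second model of that solvent, at B3LYP-D3(BJ)/def2-SVP, in electronic energy, the SMD (solvation model based on density) continuum model of acetonitrile in place of the gas phase moves the barrier, counted from the separated molecules, by 0.6 kcal/mol: the two values count as about the same. For the other solvent, at B3LYP-D3(BJ)/def2-SVP, in electronic energy, a conductor-like polarizable continuum model of toluene in place of the gas phase moves the barrier, counted from the separated molecules, by 0.5 kcal/mol: the two values count as about the same. Its second model adds a further check: at B3LYP-D3(BJ)/def2-SVP, in electronic energy, the SMD (solvation model based on density) continuum model of toluene in place of the gas phase moves the barrier, counted from the separated molecules, by 0.8 kcal/mol: the two values count as about the same.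

Where does the step lead? The step ends with a reaction energy of -36.6 kcal/mol between the minima at the two ends of the path, in electronic energy at ωB97M-V/def2-TZVP//B3LYP-D3(BJ)/def2-SVP in the gas phase. The same path carries a reaction energy of -29.0 kcal/mol between the minima at the two ends of the path, in electronic energy at B3LYP-D3(BJ)/def2-SVP in the gas phase. The two sides show a reaction energy of -39.2 kcal/mol between the separate, relaxed molecules of the two sides, in electronic energy at ωB97M-V/def2-TZVP//B3LYP-D3(BJ)/def2-SVP in the gas phase. The blind forecast of -32.0 kcal/mol for the reaction energy in electronic energy between the separate, relaxed molecules of the two sides at ωB97M-V/def2-TZVP//B3LYP-D3(BJ)/def2-SVP in the gas phase proved 7.2 kcal/mol too high.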